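The bonds to be made in `O=C[C:7]#[N+:5][S-:4].COC(=O)[C:6]#[C:2]C(F)(F)F>>COC(=O)[c:6]1[c:7](C=O)[n:5][s:4][c:2]1C(F)(F)F` are C7-C6 and S4-C2, while C7-N5 and C6-C2, triple as drawn in the reactants, remain as bonds of the new ring. The step drawn here, read from left to right, is a 1,3-dipolar cycloaddition of a nitrile sulfide to an alkyne. The nitrile sulfide is `O=C[C:7]#[N+:5][S-:4]`, a chain of three reacting atoms. Its carbon end, C7, carries a formyl group and is joined through the triple bond C7-N5 to N5, which bears a formal positive charge. N5 is bonded in turn to the sulfur end, S4, which bears a formal negative charge and carries no substituent. The alkyne is `COC(=O)[C:6]#[C:2]C(F)(F)F`, and neither of its triply bonded carbons carries a hydrogen. C6 carries a methyl ester group, attached through the carbonyl carbon of the ester, and C2 carries a trifluoromethyl group. The ends of the chain pair with the alkyne carbons as follows: C7 bonds to C6, the carbon bearing the ester, and S4 bonds to C2, the carbon bearing the trifluoromethyl group. Each new bond thus joins a reacting atom of the nitrile sulfide to a substituted alkyne carbon. Every atom of both reactants is found in the product, and nothing leaves. The product, `COC(=O)[c:6]1[c:7](C=O)[n:5][s:4][c:2]1C(F)(F)F`, holds one new five-membered ring in which sulfur and nitrogen are neighbours, the formal charges of the nitrile sulfide are gone, and the formyl, ester and trifluoromethyl groups stand on C7, C6 and C2, with the ester-bearing carbon between the two others. Gas phase, electronic energies, barriers from the complex of the two partners; the geometries come from B3LYP-D3(BJ)/def2-SVP. At B3LYP-D3(BJ)/def2-SVP the saddle point lies 0.9 kcal/mol below the separated molecules and above the complex to which they first bind, 9.0 kcal/mol below them: the barriers here count from that complex. One caution: in a basis of this size each partner borrows the other's basis functions once the two are close, which lowers the complex and the transition state by a few kcal/mol against the separated molecules (basis-set superposition). 8.1 kcal/mol at B3LYP-D3(BJ)/def2-SVP, 9.1 kcal/mol at ωB97M-V/def2-TZVP: this step's barrier moves by +1.0 kcal/mol between the two. For that change the class's median is +2.1 kcal/mol over 363 steps computed alike; eight of ten lie between +0.8 kcal/mol and +3.1 kcal/mol; this step lies inside that span. The barrier at B3LYP-D3(BJ)/def2-SVP with the class's median added came within 1.3 kcal/mol of the barrier at ωB97M-V/def2-TZVP in eight of ten or more of these steps: allow for as much on a next step of the class. On this step itself 8.1 kcal/mol with the median added gives 10.2 kcal/mol, 1.1 kcal/mol from the 9.1 kcal/mol at ωB97M-V/def2-TZVP: within that allowance; with nothing added the two barriers lie 1.0 kcal/mol apart; this step is itself among the 363 steps counted.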